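`[CH2:4]=[NH+:5][CH2-:8].CCC/[CH:6]=[CH:9]\C`

Five atoms make up the ring in which the bonds change: C4, N5 and C8 from one partner, C6 and C9 from the other. I write the step down: `[CH2:4]=[NH+:5][CH2-:8].CCC/[CH:6]=[CH:9]\C>>CCC[C@@H:6]1[CH2:8][NH:5][CH2:4][C@@H:9]1C`. The step drawn here, read from left to right, is a 1,3-dipolar cycloaddition of an azomethine ylide to an alkene.

Now I read the partners. In `[CH2:4]=[NH+:5][CH2-:8]`, C4 is a methylene end, doubly bonded to N5. N5 carries a hydrogen and the positive charge. C8 is the other methylene end, singly bonded to N5, and it carries the negative charge. N5 stands between C4 and C8, so the three atoms form one chain. In `C/[CH:9]=[CH:6]\CCC`, C6 and C9 share the double bond. C6 bears a propyl chain. C9 bears a methyl group.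

The product is `CCC[C@@H:6]1[CH2:8][NH:5][CH2:4][C@@H:9]1C`. It has a saturated ring of five atoms with one nitrogen, N5, and it carries no formal charge. I trace the ring: N5, C4, C9, C6, C8, and back to N5. So two bonds form, C4-C9 and C8-C6. C4-N5 drops to a single bond. C9-C6 drops to a single bond. The propyl chain stays on C6 and the methyl group stays on C9. Both C6 and C9 become stereocentres. The path I follow is the endo one, with the methyl group as reference.

I have two conventions to fix before I can count anything. By bond order is meant the Wiberg bond order in the IAO basis. Unless something else is named, an energy here is an electronic energy at B3LYP-D3(BJ)/def2-SVP in the gas phase and a barrier is counted from the complex of the two partners. The path has a single stage.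

I look at C4-C9 and C8-C6. 3% into the stretch of the path in which the bonds change, the electronic energy at B3LYP-D3(BJ)/def2-SVP in the gas phase stands at 1.5 kcal/mol above the complex of the two partners; C4-C9 is 2.84 Å long (bond order 0.07), C8-C6 is 2.84 Å long (0.07).

Do C4-C9 and C8-C6 change together or one after the other? Along the path C4-C9 and C8-C6 change together.

Where does each of the two pass the middle of its change? C4-C9 reaches half of its change at 53% of the stretch of the path in which the bonds change, and C8-C6 reaches half of its change at 53% of that stretch.

Which of the two has come further at the transition state? At the transition state, C8-C6 and C4-C9 are about equally far along.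

How high is the climb? Computed, the step has a barrier that comes to 4.1 kcal/mol in electronic energy above the complex of the two partners at B3LYP-D3(BJ)/def2-SVP in the gas phase. Beside it stands a barrier that comes to 5.5 kcal/mol in electronic energy above the complex of the two partners at ωB97M-V/def2-TZVP//B3LYP-D3(BJ)/def2-SVP in the gas phase.

Where does the transition state lie? 35% of the stretch of the path in which the bonds change lies before the transition state.

I go back to C4-C9 and C8-C6 there. 35% into the stretch of the path in which the bonds change, the electronic energy at B3LYP-D3(BJ)/def2-SVP in the gas phase stands at 4.1 kcal/mol above the complex of the two partners; C4-C9 is 2.47 Å long (bond order 0.25), C8-C6 is 2.47 Å long (0.25).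

From the point at 35% of that stretch the energy has 65.0 kcal/mol yet to fall to the minimum at the product end of the path. The calculation gives a -60.9 kcal/mol reaction energy in electronic energy between the minima at the two ends of the path at B3LYP-D3(BJ)/def2-SVP in the gas phase.

How far have the bond changes come at the transition state? Judged by how far the bond changes have come at the transition state, 24% on average (under 40% early, over 60% late), the transition state is early; the per cent of the stretch says where it lies on the way, which is another measure. This step's reaction energy is better taken from ωB97M-V/def2-TZVP, which on the same geometries gives -69.4 kcal/mol.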